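The forecaster thought first of what one chain held at its two ends: a diene at one end and a single alkene at the other. The chain and its product are drawn here as `C1COC([C:1](COC/[CH:4]=[CH:6]/[CH:3]=[CH2:5])=[CH2:2])O1>>C1COC([C@@:1]23COC[C@@H:4]2[CH:6]=[CH:3][CH2:5][CH2:2]3)O1`. As drawn, from left to right, this step is an intramolecular Diels-Alder reaction.

Which atoms take part? The diene runs through C4, C6, C3 and C5, and C5 is a terminal methylene end. The alkene is made of C1 and C2, and C2 is a terminal methylene end as well. C1 also bears a cyclic acetal, a five-membered ring with two oxygens. A tether of a methylene, an oxygen and a methylene links C1 to C4. Reading the two sides of the reaction, C5-C2 and C4-C1 form, C3-C6 rises to a double bond, and C5-C3, C6-C4 and C2-C1 each drop to a single bond. The product as drawn holds a six-membered carbocycle fused to a five-membered cyclic ether, and the acetal ring sits on a quaternary carbon.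

What barrier should such a molecule have? The forecaster reasoned that neither alkene part was electronically activated. It argued that the short tether would hold the ends close and spare much of the entropic cost. It also expected a price from the tethered ring closure and from the quaternary centre at C1. The forecaster concluded that this price would set the height of the barrier.

How long should the two new bonds be at the transition state? The forecaster reasoned that C1 carried both the acetal and the tether and that C4 was an internal diene carbon. C4-C1 should therefore lag at the transition state. It expected C5-C2 to be the more advanced bond, as a link between two methylene ends.

Where on the path should the transition state lie? The forecaster pictured both bonds as partly made at that point. It concluded that the transition state would be central on the path.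

How high is the climb? What follows is free energy (harmonic, 1 atm) at PBE0-D3(BJ)/def2-TZVP on geometries from B3LYP-D3(BJ)/def2-SVP in the gas phase wherever nothing else is named, with each barrier counted from the minimum at the reactant end of the path. The calculation gives a 17.3 kcal/mol barrier in free energy (harmonic, 1 atm) above the minimum at the reactant end of the path at PBE0-D3(BJ)/def2-TZVP//B3LYP-D3(BJ)/def2-SVP in the gas phase. The blind forecast of 27.0 kcal/mol for the barrier in free energy (harmonic, 1 atm) above the minimum at the reactant end of the path at PBE0-D3(BJ)/def2-TZVP//B3LYP-D3(BJ)/def2-SVP in the gas phase came out 9.7 kcal/mol too high. The ring closure carries a reaction energy in free energy (harmonic, 1 atm) between the minima at the two ends of the path at PBE0-D3(BJ)/def2-TZVP//B3LYP-D3(BJ)/def2-SVP in the gas phase that comes to -41.8 kcal/mol.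

What lengths does the saddle point have? The optimised structure has C5-C2 measuring 2.20 Å at the transition state. The forecast of 2.18 Å for C5-C2 came out 0.02 Å too short, which counts as a hit. The other new link has C4-C1 measuring 2.34 Å. The forecast of 2.40 Å for C4-C1 came out 0.06 Å too long, which counts as a hit. The path closes with C5-C2 measuring 1.53 Å at the product end of the path and C4-C1 measuring 1.56 Å.

Charges are IAO charges and bond orders are Wiberg bond orders in the IAO basis, at B3LYP-D3(BJ)/def2-SVP. The two new links show a C5-C2 bond order of 0.39 at the transition state and a C4-C1 bond order of 0.28. The old alkene has a C2-C1 bond order of 1.51. The diene carries a C3-C6 bond order of 1.37, a C5-C3 bond order of 1.50 and a C6-C4 bond order of 1.52.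

How many stages does the path have? The path has a single stage. Its saddle point has a single imaginary frequency of 451i cm-1. Within that mode, C5-C2 makes up 66% of the stretching of the two forming bonds in the imaginary mode, and C4-C1 makes up 34% of the stretching of the two forming bonds in the imaginary mode.

How far have the new bonds come by then? C5-C2 has covered 38% of the way to its product bond order at the transition state, and C4-C1 has covered 29% of the way to its product bond order. The two forming bonds have made 33% of their change in bond order on average, with a synchronicity of 0.86 at the transition state. The blind forecast that the transition state would be central does not hold: this is an early transition state.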